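`CN1CCC[C@H](O[C@H](CO)c2cc(Cl)c[c:4]([I:1])c2)[C@@H]1c1ccccc1.[Cu:2]<-1([N:3]2CCCC2=O)<-[n]2ccccc2-c2[n]1cccc2`

On both sides of the step the side chain of the aryl iodide stays intact: a chlorine on the benzene ring, a carbon bearing a hydroxymethyl group, and an ether link to a piperidine ring that carries a phenyl group and a methyl group on its nitrogen. The three stereocentres of that chain keep their bonds, and the pyridine rings stay joined to each other and to Cu2 throughout. The step is drawn here: `CN1CCC[C@H](O[C@H](CO)c2cc(Cl)c[c:4]([I:1])c2)[C@@H]1c1ccccc1.[Cu:2]<-1([N:3]2CCCC2=O)<-[n]2ccccc2-c2[n]1cccc2>>[Cu:2]<-1([I:1])([N:3]2CCCC2=O)([c:4]2cc(cc(Cl)c2)[C@H](O[C@@H]2[C@H](c3ccccc3)N(C)CCC2)CO)<-[n]2c(-c3[n]1cccc3)cccc2`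

In kind, the step is an oxidative addition of an aryl halide to a neutral copper complex. Iodine I1 sits on C4 of the chlorinated benzene ring, and N3 is the ring nitrogen of the lactam attached to Cu2. The two molecules lie together as one complex at the start. The pairing on the metal comes next. A neural network potential named OrbMol v2 supplied the energies and structures. In the starting complex Cu2 holds bipyridine and a deprotonated pyrrolidinone. In the drawing Cu2-C4 and Cu2-I1 form, and C4-I1 breaks. The aryl halide is not yet bound to Cu2 at the start, and its approach is part of the climb. After the step Cu2 carries the aryl group, the iodine, the lactam nitrogen and both pyridine nitrogens.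

The drawing leaves several matters open. How far has C4-I1 stretched by the saddle point, and has Cu2 already taken hold of both C4 and I1 there? What spin state do the points carry, and what does the step cost?

The geometry answers first. At the saddle point C4-I1 stands at 2.44 Å; it is 2.09 Å before the step and 3.02 Å after the step. Cu2-C4 is 2.03 Å at the saddle and 1.90 Å after the step, and Cu2-I1 moves from 2.52 Å at the saddle point to 2.47 Å after the step. At the transition state the angle C4-Cu2-I1 is 64°, after the step 86°, and at the saddle point the angle N3-Cu2-C4 is 95°, after the step 85°. Cu2-N3 moves from 1.96 Å at the saddle to 1.90 Å after the step.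

The energies follow from here. OrbMol v2 aims to copy ωB97M-V/def2-TZVPD; a small network trained at that level on like steps corrected the electronic energies. The electronic energies hold no zero-point energy. Thermal terms were taken from the uncorrected potential. The complex was taken as a singlet throughout. Barriers are counted from the starting minimum, as gas-phase electronic energy, unless noted. This step has a saddle point 21.1 kcal/mol above the start in electronic energy and a barrier that comes to 20.2 kcal/mol in free energy (298 K, one atmosphere, Grimme's treatment of low modes). The start is one located arrangement of the partners, in one conformer, which need not be the lowest. Counted from the start, the final form is 17.3 kcal/mol higher in electronic energy, and in free energy at 298 K, end minus start is 14.7 kcal/mol. That leaves 3.8 kcal/mol in electronic energy for the reverse step. Copper holds one nitrogen of the chelating ligand only loosely at the end of this step.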